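`C[C:9]#[N+:4][S-:5].C[C:8](c1ncco1)=[O:1]`

Read from the structures as drawn, a methyl group sits on C9 of one reactant, and a methyl group and an oxazole ring sit on C8 of the other, in `C[C:9]#[N+:4][S-:5].C[C:8](c1ncco1)=[O:1]>>C[C:9]1=[N:4][S:5][C@@:8](C)(c2ncco2)[O:1]1`. The step drawn here, read from left to right, is a 1,3-dipolar cycloaddition of a nitrile sulfide to a carbonyl group. One reactant, `C[C:9]#[N+:4][S-:5]`, has as its reacting unit the chain of C9, N4 and S5, with a triple bond between C9 and N4, a formal positive charge on N4 and a formal negative charge on S5. The other, `C[C:8](=[O:1])c1ncco1`, is a methyl ketone whose carbonyl group consists of C8 double-bonded to O1; its oxazole ring is joined to C8 through the ring carbon that lies between the ring nitrogen and the ring oxygen. The product, `C[C:9]1=[N:4][S:5][C@@:8](C)(c2ncco2)[O:1]1`, is a neutral molecule containing a five-membered ring made up of C9, N4, S5, C8 and O1. Two bonds form: C9-O1 joins the end carbon of the chain to the carbonyl oxygen, and S5-C8 joins the sulfur to the carbonyl carbon. C9-N4 drops to a double bond, and O1-C8 drops to a single bond. The product is drawn with formal charges on neither N4 nor S5. C8, now bonded to S5 and O1 as well as to its methyl group and oxazole ring, is drawn as a stereocentre of one defined configuration. Throughout this class two molecules become one; a single level serves throughout, B3LYP-D3(BJ)/def2-SVP in the gas phase, for geometries and harmonic frequencies too; both reaction energies are taken between the separate, relaxed molecules of the two sides, the reactant side's energy being taken off the product side's; 298.15 K, every species an ideal gas at 1 atm. A correction of +16.2 kcal/mol leads from this step's reaction energy of -30.2 kcal/mol in electronic energy to -14.0 kcal/mol in free energy. +14.0 kcal/mol is the entropy term by itself: two freely moving molecules have become one, which trades translation and rotation for vibration; zero-point energy and thermal enthalpy make up the other +2.2 kcal/mol of the correction. Whatever the class, over 22,021 computed steps in which two molecules become one, the largest with 28 non-hydrogen atoms, +18.1 kcal/mol is the median correction, and from +16.1 kcal/mol to +19.7 kcal/mol lie four in five; where no class is known, add 18.1 kcal/mol to the electronic reaction energy and keep a margin of 2.0 kcal/mol. The margin is too narrow for some kinds of joining, though, whose correction is only about 15 kcal/mol. In this class by itself 63 steps are counted: a median correction of +17.1 kcal/mol, with four in five from +15.7 kcal/mol to +18.1 kcal/mol; this step lies inside that range. The finer rule puts the reaction energy in free energy of a further step of the class at its electronic reaction energy plus 17.1 kcal/mol, margin 1.4 kcal/mol, that range's farthest reach from its median; such a margin covers the correction alone and says nothing of how accurate either reaction energy is. For this step the count of molecules alone leads to -12.1 kcal/mol, the calculation to -14.0 kcal/mol: a gap of 1.9 kcal/mol, inside the count's margin of 2.0 kcal/mol. Worked with the class's median, -30.2 kcal/mol plus 17.1 kcal/mol comes to -13.1 kcal/mol, 0.9 kcal/mol from the computed -14.0 kcal/mol, inside the class's margin of 1.4 kcal/mol; on this step the class's rule is the closer of the two. On the same geometries the more reliable ωB97M-V/def2-TZVP gives this step an electronic reaction energy of -37.5 kcal/mol.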